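We put up `Clc1cccc[c:5]1-[c:7]1no[n+:1]([O-:6])[c:9]1-[c:8]1[c:2](Cl)ccc[cH:4]1`, molecule A. From the left end we meet a benzene ring carrying one chlorine; its C5 bonds to C7 of a five-membered ring that holds two nitrogens and one oxygen in its circuit. Moving round that ring we reach C9, which bonds to C8 of a second chlorine-bearing benzene ring. We stop at C9-C8, our moving part. The origin of energies and structures is a neural network potential named OrbMol v2.

Beside it we put up `O=[c:14]1c(-n2cccn2)nc(Cl)[c:17](-[c:12]2c(F)cc(F)cc2F)[n:15]1-[c:10]1[cH:13]ccc[c:16]1Cl`, molecule B. Starting at the pyrazole end, we step onto a six-membered ring with two nitrogens, one chlorine and a carbonyl at C14. Its C17 carries a benzene ring with three fluorines through C12, and its N15 bonds to C10 of a chlorine-bearing benzene ring. We stop at N15-C10.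

Side by side, each axis joins a central ring to a benzene ring with one chlorine beside the axis, and each central ring holds a further aryl group one atom along. The axis atoms differ: in A we leave a carbon of a five-membered ring, and in B a nitrogen of a six-membered ring, flanked by a carbonyl carbon. In each the step is the passage of two linked aromatic rings through a common plane.

We take molecule A first. Around C9-C8 of molecule A, C2 bears a chlorine, C4 bears a hydrogen, N1 bears an N-oxide oxygen and C7 bears an aryl ring. Which atoms must meet on the way through? Going through the plane brings N1 of molecule A past C4 and C7 past C2. How far do the rings swing? The angle between the two ring planes of molecule A is about 55° at the outset, 4° at the top and about 55° at the finish. The group joined through C7-C5 of molecule A turns as well. Where N1 of molecule A passes C4, O6···H4 closes to 1.96 Å at the top. Now we open the energy column on the board. Barriers start from the starting form, as gas-phase electronic energy. We write down a climb of 11.6 kcal/mol to the saddle point for molecule A. A single starting conformer stands behind each barrier. The step of molecule A ends 1.2 kcal/mol above its start.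

We walk over to molecule B. Around N15-C10 of molecule B, C16 bears a chlorine, C13 bears a hydrogen, C17 bears an aryl ring and C14 bears a carbonyl oxygen. Going through the plane brings C17 of molecule B past C13 and C14 past C16. The angle between the two ring planes of molecule B is about 80° at the outset, 6° at the top and about 80° at the finish. The group joined through C17-C12 of molecule B turns as well. Where C17 of molecule B passes C13, C12···H13 closes to 2.37 Å at the top. The board now carries a barrier of 26.6 kcal/mol for molecule B. The end of molecule B lies at 0.5 kcal/mol against the start, which counts as level.

We add a note on where these numbers come from. The potential aims to copy ωB97M-V with def2-TZVPD. We add a second note beneath it, about the search itself. One saddle point was computed in each molecule, and more may exist. Which axis costs more to push through, and by how much? The barrier of molecule B is 15.0 kcal/mol higher than that of molecule A. Our eyes go back to the pyrazole and the fluorines, all drawn at some distance from the axis of molecule B. The molecules differ in more than the groups beside the axis.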